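Question: for the step below, which atoms join, what stands on each side, and what do two calculations of it say for a further step of its class?

On one reactant, `C[N-:9][N+:1]#[C:5]C(F)(F)F`, a methyl group sits on N9 and a trifluoromethyl group on C5, with N1 standing between these two atoms. N9 carries a formal negative charge and N1 a formal positive charge, and a triple bond joins N1 to C5. The other reactant, `N#C[C:4](C#N)=[CH2:6]`, is an alkene in which C4 bears two cyano groups and C6 is a methylene end. The reaction as drawn is `C[N-:9][N+:1]#[C:5]C(F)(F)F.N#C[C:4](C#N)=[CH2:6]>>C[N:9]1[N:1]=[C:5](C(F)(F)F)[CH2:6][C:4]1(C#N)C#N`.

The step drawn here, read from left to right, is a 1,3-dipolar cycloaddition of a nitrile imine to an alkene.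

The product, `C[N:9]1[N:1]=[C:5](C(F)(F)F)[CH2:6][C:4]1(C#N)C#N`, is a single neutral molecule with a five-membered ring made of N9, N1, C5, C6 and C4. Two bonds form: C5-C6 joins the carbon end of the nitrile imine to the methylene end of the alkene, and N9-C4 joins its nitrogen end to the carbon bearing the cyano groups. No bond is lost outright in the drawing. C6-C4 drops to a single bond, and the triple bond at N1 becomes a double bond to C5.

The geometries come from B3LYP-D3(BJ)/def2-SVP and stay the same at both levels; each reaction energy is taken between the separate, relaxed molecules of the two sides; the energies are electronic, in the gas phase. The reaction energy of this step is -61.0 kcal/mol at B3LYP-D3(BJ)/def2-SVP, -66.9 kcal/mol at ωB97M-V/def2-TZVP: a shift of -5.9 kcal/mol. Over 323 counted steps of this class, the median shift is -5.1 kcal/mol, with eight of ten between -6.4 kcal/mol and -2.9 kcal/mol; this step is among those counted and lies inside that span. On a further step of the class, the estimate of the reaction energy at ωB97M-V/def2-TZVP is the value at B3LYP-D3(BJ)/def2-SVP less 5.1 kcal/mol, allowing 2.2 kcal/mol, as far as that span reaches from the median; the margin tells how well the one level can stand in for the other in this class, not how accurate either is. Applied to this step, the rule turns -61.0 kcal/mol into -66.1 kcal/mol (less 5.1 kcal/mol); the calculation at ωB97M-V/def2-TZVP has -66.9 kcal/mol; the difference, 0.8 kcal/mol, is inside the margin.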